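`COC(=O)[C:6]1=[CH:5][C@@H:4]2C[C@H](CC#N)[C@H:1]1[O:7][C:3]2=O`

The question is how far along its path the saddle point of this step lies, and where that places the step among others of its class.

The bonds to settle are C4-C3 and C1-O7 in the reaction `COC(=O)[C:6]1=[CH:5][C@@H:4]2C[C@H](CC#N)[C@H:1]1[O:7][C:3]2=O>>COC(=O)[C:6]1=[CH:1][C@@H](CC#N)C[CH:4]=[CH:5]1.O=[C:3]=[O:7]`. Both of them break, and no bond forms between atoms that are apart in the reactant. The reactant `COC(=O)C1=C[C@@H]2C[C@H](CC#N)[C@H]1OC2=O` is a bicyclic lactone, and the products are the cyclohexadiene `COC(=O)C1=C[C@@H](CC#N)CC=C1` and carbon dioxide `O=C=O`. As drawn, from left to right, this step is a retro-Diels-Alder loss of carbon dioxide from the bicyclic adduct of a 2-pyrone and an alkene.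

In the reactant, a six-membered carbocycle runs from C1 through C6, C5 and C4, then through a ring methylene and a ring carbon bearing a cyanomethyl group, and back to C1. The two-atom bridge O7-C3 spans C1 and C4, and C3 also carries a carbonyl oxygen, so this bridge is the lactone unit. C1 carries one hydrogen and is bonded to O7, to C6 and to the carbon bearing the cyanomethyl group. C4 carries one hydrogen and is bonded to C3, to C5 and to the ring methylene. C6 bears the methyl ester group, and C5 carries one hydrogen. C5 and C6 are joined by the one ring double bond of the reactant. The ester group thus stands on an alkene carbon bonded to C1, and the cyanomethyl group stands one ring atom away from C1 on the saturated side.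

Once C4-C3 and C1-O7 are broken, C3 keeps O7 and its carbonyl oxygen and departs as carbon dioxide, and O7-C3 rises to a double bond. In the ring, C5-C6 drops to a single bond, C4-C5 rises to a double bond and C6-C1 rises to a double bond. The six-membered carbocycle stays intact in the cyclohexadiene, with the ester group still on C6. The ring methylene and the carbon bearing the cyanomethyl group stay saturated and link C4 and C1 in the product. The reactant has stereocentres drawn at C1, C4 and the carbon bearing the cyanomethyl group. The cyclohexadiene keeps a stereocentre at that carbon alone.

A bond's progress is the share made of its change in Wiberg bond order from end to end of the path; the energies, electronic, in the gas phase, at B3LYP-D3(BJ)/def2-SVP, count from the minimum at the reactant end of the path. The step has a barrier of 33.2 kcal/mol and a reaction energy of -9.1 kcal/mol. The saddle point has C4-C3 at 1.84 Å (bond order 0.54) and C1-O7 at 2.12 Å (bond order 0.29). At the saddle point the two breaking bonds have come 55% of their way on the mean; its class, 246 steps computed alike, has a median of 54%, with eight of ten from 53% to 55%: this step lies at the upper edge of that span, within a point of its end. Halved at the median of their reaction energies, -9.5 kcal/mol, these steps show a median of 54% at the saddle points of the more downhill half and of 54% in the other half: within a point of each other: in this class the two halves do not part; this step is of the less downhill half. Its class beside two others computed alike, in the order of their median reaction energies; each gives that median and the median of how far the bonds have come at the saddle points: 395 steps of the kind a 1,3-dipolar cycloaddition of a nitrile sulfide to an alkyne: -75.2 kcal/mol, 18%; this step's own class, 246 steps: -9.5 kcal/mol, 54%; 147 steps of the kind a Nazarov cyclisation: -5.0 kcal/mol, 41%. In 0 of every 100 steps of this step's class the bond that stands in C4-C3's place is further along at the saddle point than the one in C1-O7's, in 100 the other way round; in 0 the two are level or no call can be made; in this step C1-O7 is the further along. In this step's class the bonds have come within one point of the class's median in eight of ten or more of the steps: so much to allow for on a next step of the class.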